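Which bonds have to be made and broken in `C[C:2](C)=[N+:6](c1ccccc1F)[BH3-:3]>>C[CH:2](C)[N:6](c1ccccc1F)[BH2:3]`, and what stands at the reacting atoms on each side? H3-C2 has to be made and B3-H3 has to be broken. As drawn, from left to right, this step is a hydride shift from boron to carbon in the Lewis adduct of a borane and an imine. The step starts from the Lewis adduct of the borane and the imine, and the B-N bond stays; the saddle point and the path are computed here for that adduct alone, in the gas phase. On the left, N6 carries a formal positive charge and B3 a formal negative charge, and the molecule as a whole is neutral. C2 is double-bonded to N6, bears two methyl groups and has no hydrogen of its own. N6 also bears an ortho-fluorophenyl group, whose fluorine stands on the ring carbon next to the one bonded to N6. B3 has four bonds as drawn: three to hydrogens, H3 among them, and one to N6. C2 and B3 are both bonded to N6, so the two atoms that exchange H3 are separated by N6 alone in the drawing. On the right stands a molecule with no formal charges. C2-N6 drops to a single bond. C2 now has four single bonds, to the former H3, N6 and the two methyl carbons, and with them it forms an isopropyl group on N6. B3 has three bonds as drawn: two to its remaining hydrogens and one to N6. The two levels differ in how the energy is computed, not in the structures: the geometries are those of B3LYP-D3(BJ)/def2-SVP; all energies are electronic energies in the gas phase; by reaction energy is meant the difference between the reactant and the product, each at its lowest located minimum. For this step the calculation gives a reaction energy of -24.4 kcal/mol at B3LYP-D3(BJ)/def2-SVP and of -22.8 kcal/mol at B3LYP-D3(BJ)/def2-TZVP: the reaction energy shifts by +1.6 kcal/mol. For this class (90 counted steps), shifts run from +0.9 kcal/mol to +1.6 kcal/mol in eight cases of ten, with a median of +1.3 kcal/mol; this step is among those counted and lies at the upper end of that span. On a further step of the class, the estimate of the reaction energy at B3LYP-D3(BJ)/def2-TZVP is the value at B3LYP-D3(BJ)/def2-SVP plus 1.3 kcal/mol, usually to within 0.4 kcal/mol, that span's farthest reach from its median; such a margin covers the move from one level to the other and says nothing of the error left at the second. On this step: -24.4 kcal/mol plus 1.3 kcal/mol gives -23.1 kcal/mol; at B3LYP-D3(BJ)/def2-TZVP the calculation gives -22.8 kcal/mol; the difference, 0.3 kcal/mol, is inside the margin.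

How often such an estimate holds was counted on some computed cases of the class; for further cases it may hold less often.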